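In `C[C:7]#[N+:9][CH2-:6].C[C:3]#[C:1]c1cccc(C#N)c1>>C[C:7]1=[N:9][CH2:6][C:3](C)=[C:1]1c1cccc(C#N)c1`, the bonds to be made are C7-C1 and C6-C3, and none is drawn as broken. As drawn, from left to right, this step is a 1,3-dipolar cycloaddition of a nitrile ylide to an alkyne.

The ylide `C[C:7]#[N+:9][CH2-:6]` has three atoms at its reacting end: C7 carries a methyl group and is joined by a triple bond to N9, which bears a formal positive charge, and N9 is joined to the methylene end C6, which bears a formal negative charge. The alkyne `C[C:3]#[C:1]c1cccc(C#N)c1` has C1 and C3 joined by a triple bond; C3 carries a methyl group, and C1 carries a benzene ring with a cyano group meta to that link. The new bonds tie the two ends of the ylide to the two alkyne carbons: C7 goes to C1, the carbon with the benzene ring, and C6 goes to C3, the carbon with the methyl group.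

The product `C[C:7]1=[N:9][CH2:6][C:3](C)=[C:1]1c1cccc(C#N)c1` is drawn with a five-membered ring. Going round it, C7 is joined to C1, C1 to C3, C3 to C6, C6 to N9, and N9 back to C7. There, C1-C3 is drawn as a double bond, where the alkyne has a triple bond, and C7-N9 as a double bond, where the ylide has a triple bond. The formal charges of the ylide are absent from this drawing.

What follows is electronic energy at B3LYP-D3(BJ)/def2-SVP in the gas phase wherever nothing else is named, with each barrier counted from the complex of the two partners. The charges are IAO charges and the bond orders are of Wiberg's kind, in the IAO basis. Along the path the bonds change in one stage.

Where on the path does the transition state lie? The transition state lies at 28% of the stretch of the path in which the bonds change. The atoms to look at there are the four that the new bonds join: C7 and C1, C6 and C3. In the calculation, 28% into the stretch of the path in which the bonds change, the electronic energy at B3LYP-D3(BJ)/def2-SVP in the gas phase stands at 11.1 kcal/mol above the complex of the two partners; C7-C1 is 2.50 Å long (bond order 0.16), C6-C3 is 2.45 Å long (0.22).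

How high is the barrier of this step? The calculation gives a barrier of 11.1 kcal/mol in electronic energy above the complex of the two partners at B3LYP-D3(BJ)/def2-SVP in the gas phase. Beside it stands a barrier of 12.7 kcal/mol in electronic energy above the complex of the two partners at ωB97M-V/def2-TZVP//B3LYP-D3(BJ)/def2-SVP in the gas phase.

How far have the bond changes come at the transition state? Judged by how far the bond changes have come at the transition state, 18% on average (under 40% early, over 60% late), the transition state is early; the per cent of the stretch says where it lies on the way, which is another measure.

The atoms to read next are again C7 and C1, then C6 and C3. On the computed path, 97% into the stretch of the path in which the bonds change, the electronic energy at B3LYP-D3(BJ)/def2-SVP in the gas phase stands at 60.5 kcal/mol below the complex of the two partners; C7-C1 is 1.67 Å long (bond order 0.95), C6-C3 is 1.55 Å long (0.99). The point at 97% of that stretch is not the path's end: its energy stands 23.7 kcal/mol above the minimum at the product end of the path. The calculation assigns the step a reaction energy of -84.2 kcal/mol in electronic energy between the minima at the two ends of the path at B3LYP-D3(BJ)/def2-SVP in the gas phase.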